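`C[C@H:4]([CH:5]=O)[CH2:6][OH:3]`

On the stereocentre C4 of the hydroxy aldehyde `C[C@H:4]([CH:5]=O)[CH2:6][OH:3]` sit a methyl group, one hydrogen, the formyl carbon C5 and the methylene carbon C6; C5 carries the carbonyl oxygen and the aldehyde hydrogen H5, and C6 carries the hydroxyl oxygen O3 with its hydrogen H3. The step as drawn is `C[C@H:4]([CH:5]=O)[CH2:6][OH:3]>>C[CH:4]=[C:5]=O.[O:3]=[CH2:6].[H][H]`. Sorted by what happens to the bonds, this step stands with steps that start from one molecule, from two public data sets, recomputed alike, in which likewise a hydrogen-hydrogen bond forms, a carbon-carbon bond breaks, a carbon-hydrogen bond breaks, a hydrogen-oxygen bond breaks, a carbon-carbon single bond becomes a double bond and a carbon-oxygen single bond becomes a double bond. The sorting looks at the changing bonds and at which of them share an atom, at nothing beyond in the molecule; the members hold up to 8 non-hydrogen atoms. One molecule enters, and three molecules stand on the product side: methylketene `C[CH:4]=[C:5]=O`, formaldehyde `[CH2:6]=[O:3]` and dihydrogen `[H][H]`. Three bonds break: C5-H5 at the aldehyde, O3-H3 at the hydroxyl group, and C4-C6 in the carbon skeleton. The two freed hydrogens are joined as H3-H5 forms. C4-C5 rises to a double bond, and C6-O3 rises to a double bond. In methylketene, C4 now bears the methyl group, one hydrogen and the double bond to C5, while C5 bears double bonds to C4 and to its oxygen. In formaldehyde, C6 bears two hydrogens and the double bond to O3, and O3 bears only that double bond. At the saddle point, the reacting atoms H5, C5, C4, C6, O3 and H3 form a ring of six atoms. Geometries from B3LYP-D3(BJ)/def2-SVP; on them electronic energies in the gas phase, barriers from the minimum at the reactant end of the path. This step's barrier reads 78.2 kcal/mol at B3LYP/def2-SVP and 76.7 kcal/mol at B3LYP-D3(BJ)/def2-SVP, a move by -1.5 kcal/mol. The 42 steps of its class computed alike show -1.5 kcal/mol in the median for that change, eight of ten between -1.9 kcal/mol and -1.1 kcal/mol: this step lies inside that span. Take the barrier at B3LYP/def2-SVP of a next step computed alike and add the median of its class; the barrier at B3LYP-D3(BJ)/def2-SVP should lie within 0.4 kcal/mol of that: of the steps counted, eight of ten or more bear that out. If nothing is added, this step's barrier at B3LYP/def2-SVP is 1.5 kcal/mol off the one at B3LYP-D3(BJ)/def2-SVP; adding the median gives 76.7 kcal/mol and leaves 0.0 kcal/mol: within the allowance. This step is itself among the 42 steps counted. B3LYP-D3(BJ)/def2-SVP puts this step's barrier too low: on the same geometries ωB97M-V/def2-TZVP gives 86.2 kcal/mol.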